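Which groups sit at the reacting atoms? The step as drawn is `COC(=O)O[C:8](=[CH2:5])[CH2:2][O:1][C:4](C)=[S:3]>>COC(=O)O[C:8]([CH2:5][S:3][C:4](C)=[O:1])=[CH2:2]`. C8 carries a methyl carbonate group through an oxygen atom. It is joined by a double bond to the methylene end C5 and by a single bond to the methylene carbon C2. C2 bears O1, and O1 is joined to C4, which carries a methyl group and a double bond to S3.

As drawn, from left to right, this step is a concerted [3,3] rearrangement of an O-allylic thiono compound to the S-allylic thiolo compound.

Which bonds change? S3-C5 forms and O1-C2 breaks. C4-O1 rises to a double bond, while S3-C4 drops to a single bond. C2-C8 rises to a double bond, while C8-C5 drops to a single bond. At the saddle point, the reacting atoms O1, C2, C8, C5, S3 and C4 form a ring of six atoms, in the chair form.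

What is new in the product? In `[CH2:2]=[C:8]([CH2:5][S:3][C:4](C)=[O:1])OC(=O)OC`, sulfur stands on the methylene carbon C5 as the link to an acetyl group, and C2 is the new methylene end.

Barriers from the reactant at its lowest located minimum, in electronic energy, in the gas phase, on geometries optimised at B3LYP-D3(BJ)/def2-SVP.

The barrier of this step: 32.1 kcal/mol at B3LYP-D3(BJ)/def2-SVP; 36.3 kcal/mol at ωB97M-V/def2-TZVP; the move, +4.2 kcal/mol.

The 201 steps of its class computed alike show +5.1 kcal/mol in the median for that change, eight of ten between +4.1 kcal/mol and +5.8 kcal/mol: this step lies inside that span.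

What carries over to a next step computed alike is the barrier at B3LYP-D3(BJ)/def2-SVP plus the class's median, with an allowance of 1.0 kcal/mol, as an estimate of the barrier at ωB97M-V/def2-TZVP: in the class itself that held for eight of ten or more of the steps.

If nothing is added, this step's barrier at B3LYP-D3(BJ)/def2-SVP is 4.2 kcal/mol off the one at ωB97M-V/def2-TZVP; once the median is added the distance is 0.9 kcal/mol (the sum: 37.2 kcal/mol): within the allowance.

The 201 steps counted do not include this step.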